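In `CC(C)(C)[S@:7](=[O:8])[S:9][CH2:1]C#N>>CC(C)(C)[S:7][OH:8].N#C[CH:1]=[S:9]`, which bonds have to be made and which have to be broken?

H1-O8 has to be made, and H1-C1 and S9-S7 have to be broken. The step drawn here, read from left to right, is a syn elimination of a thiosulfinate over five centres, giving a thiocarbonyl compound and a sulfenic acid. The one molecule on the left is the thiosulfinate, built around two sulfur atoms bonded to each other. S7 carries a tert-butyl group and the oxygen O8, and its configuration is drawn as a defined one. S9, the other sulfur, is joined to C1, a methylene carbon that bears a cyano group and holds H1 along with a second hydrogen. Two molecules stand on the right. One is the sulfenic acid, in which the tert-butyl group is bonded to S7 and O8 now carries the former H1. In this molecule S7-O8 drops to a single bond, and the drawing gives S7 no configuration. The other is the thiocarbonyl compound, in which C1-S9 rises to a double bond. There C1 bears the cyano group and one hydrogen. At the transition state the reacting atoms form a ring of five atoms: C1, S9, S7, O8 and H1.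

A reaction energy is the difference between the separate, relaxed molecules of the two sides; both levels are run on one set of geometries, from B3LYP-D3(BJ)/def2-SVP; all energies are electronic energies in the gas phase. At B3LYP-D3(BJ)/def2-SVP this step's reaction energy is 22.9 kcal/mol; at ωB97M-V/def2-TZVP it is 26.9 kcal/mol: the reaction energy shifts by +4.0 kcal/mol. Over 96 counted steps of this class, the median shift is +4.5 kcal/mol, with eight of ten between +2.8 kcal/mol and +6.2 kcal/mol; among those counted, this step lies inside that span. For a further step in this class, add 4.5 kcal/mol to its reaction energy at B3LYP-D3(BJ)/def2-SVP to estimate the one at ωB97M-V/def2-TZVP, usually to within 1.7 kcal/mol (how far that span reaches from its median); what the margin covers is the shift's spread among the counted steps, not the error of either level. Applied to this step, the rule turns 22.9 kcal/mol into 27.4 kcal/mol (plus 4.5 kcal/mol); the value computed at ωB97M-V/def2-TZVP is 26.9 kcal/mol, a gap of 0.5 kcal/mol, inside the margin; without the median shift the two values lie 4.0 kcal/mol apart.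

How often such an estimate holds was counted on some computed cases of the class; for further cases it may hold less often.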